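Let us begin with what the board shows, the trifluoromethoxy member as drawn: `C=CC[N:7]=[N+:9]=[N-:1].FC(F)(F)OC[C:5]#[CH:6]>>C=CC[n:7]1[n:9][n:1][cH:6][c:5]1COC(F)(F)F`. The azide `C=CC[N:7]=[N+:9]=[N-:1]` carries an allyl group on N7, and N1 is its terminal nitrogen. The alkyne here is `[CH:6]#[C:5]COC(F)(F)F`, and in the difluoromethyl member the alkyne is `[CH:6]#[C:5]CC(F)F`. In both alkynes C6 is the terminal carbon with its hydrogen, and C5 bears a methylene. Two bonds form, N7-C5 and N1-C6, and N7, N9, N1, C6 and C5 close into a ring. The azide is the same in both members. The one change sits on that methylene: in one member it carries the oxygen of a trifluoromethoxy group, in the other a difluoromethyl group. C5 gains a bond, the methylene stands next to it, and the changed group begins two bonds away from C5.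

What do the structures alone lead one to expect? The forecaster reasoned that neither group would reach the triple bond by conjugation. It reasoned that both would act by induction through the saturated methylene. The forecaster judged the trifluoromethoxy group the stronger acceptor. It reasoned that an oxygen bearing a trifluoromethyl group would pull harder than a carbon bearing two fluorines. It expected a more electron-poor alkyne to interact more tightly with the filled orbital of the azide, and it expected a slightly lower barrier for the trifluoromethoxy member. The forecaster thought an effect passed through a saturated carbon should stay small, and it concluded that the two barriers would count as the same.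

The level is ωB97M-V/def2-TZVP//B3LYP-D3(BJ)/def2-SVP in the gas phase, the energies are given in electronic energy and a barrier is counted from the separated molecules, unless something else is named. On the barriers themselves, the blind forecast that the two barriers would come out about the same does not hold: the barrier in electronic energy above the separated molecules at ωB97M-V/def2-TZVP//B3LYP-D3(BJ)/def2-SVP in the gas phase for the difluoromethyl member, 18.7 kcal/mol, is higher than that for the trifluoromethoxy member, 16.0 kcal/mol. The blind forecast of 0.6 kcal/mol for the gap between the two barriers in electronic energy above the separated molecules at ωB97M-V/def2-TZVP//B3LYP-D3(BJ)/def2-SVP in the gas phase came out 2.1 kcal/mol too small. Side by side, the barrier in electronic energy above the separated molecules at ωB97M-V/def2-TZVP//B3LYP-D3(BJ)/def2-SVP in the gas phase of the difluoromethyl member lies 2.7 kcal/mol above that of the trifluoromethoxy member.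

What do the two transition states look like? Bond orders are Wiberg bond orders in the IAO basis and charges are IAO charges, at B3LYP-D3(BJ)/def2-SVP. The transition state is early in both members.

The changed group hangs from the methylene on C5. We ask about N7-C5 at that end of the alkyne and N1-C6 at the other. N7-C5 at the transition state of the trifluoromethoxy member, 2.21 Å, is longer than N1-C6, 2.13 Å. The other member has its own pair: N1-C6 at the transition state of the difluoromethyl member, 2.16 Å, is shorter than N7-C5, 2.21 Å.

Now we read how far each bond has come in each member. At the transition state of the trifluoromethoxy member, N1-C6 and N7-C5 are about equally far along, and at the transition state of the difluoromethyl member, N1-C6 and N7-C5 are about equally far along. Setting the members next to each other at these atoms, the two members are about the same in the N7-C5 distance, the N1-C6 distance, the charge on N7, the charge on N1, the charge on C5 and the charge on C6, all at the transition state.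

The path ends at the two products, `C=CCn1nncc1COC(F)(F)F` and `C=CCn1nncc1CC(F)F`, and here the reaction energy in electronic energy between the separate, relaxed molecules of the two sides at ωB97M-V/def2-TZVP//B3LYP-D3(BJ)/def2-SVP in the gas phase for the difluoromethyl member, -76.4 kcal/mol, is higher than that for the trifluoromethoxy member, -78.4 kcal/mol.

Our last look goes back to the barriers, where the barrier in electronic energy above the separated molecules at B3LYP-D3(BJ)/def2-SVP in the gas phase for the trifluoromethoxy member, 9.2 kcal/mol, is lower than that for the difluoromethyl member, 11.6 kcal/mol.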